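Swap the isopropyl group on an azide for a 4-methoxyphenyl group, keep the nitrile partner, and what happens to the barrier on the way to the tetrazole?

Start with the two reactions as drawn. The 4-methoxyphenyl member runs `COc1ccc([N:3]=[N+:1]=[N-:6])cc1.FC(F)(F)[C:8]#[N:4]>>COc1ccc(-[n:3]2[n:1][n:6][n:4][c:8]2C(F)(F)F)cc1`, and the isopropyl member runs `CC(C)[N:3]=[N+:1]=[N-:6].FC(F)(F)[C:8]#[N:4]>>CC(C)[n:3]1[n:1][n:6][n:4][c:8]1C(F)(F)F`. The partner is the same in both: `[N:4]#[C:8]C(F)(F)F`, a nitrile with a trifluoromethyl group on C8. Each azide is a chain of three nitrogens, N3, N1 and N6, and the varied group hangs on N3. Reading the labels, N3-C8 forms and N6-N4 forms. The product in each case is a five-membered ring of four nitrogens and one carbon, with the trifluoromethyl group on the carbon and the varied group on the nitrogen next to it.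

So the change sits directly on a reacting atom: N3 is one end of a new bond. In one member N3 is attached to a saturated carbon carrying two methyl groups. In the other it is attached to a ring carbon of a benzene ring, with the methoxy group para to N3.

That leaves three things open. Does the barrier move when the group on N3 is swapped, and in which direction? What does the swap do at N3 itself, and does anything reach N6, at the other end of the chain? And where does the step end in each member?

Take the barrier. The level is ωB97M-V/def2-TZVP//B3LYP-D3(BJ)/def2-SVP in the gas phase and the energies are given in electronic energy, unless something else is named; a barrier is counted from the separated molecules. In the calculation, going from the isopropyl member to the 4-methoxyphenyl member raises the barrier in electronic energy above the separated molecules at ωB97M-V/def2-TZVP//B3LYP-D3(BJ)/def2-SVP in the gas phase by 2.1 kcal/mol, from 17.0 kcal/mol to 19.1 kcal/mol.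

Now the two transition states, atom by atom. The charges are IAO charges and the bond orders are of Wiberg's kind, in the IAO basis, at B3LYP-D3(BJ)/def2-SVP. The bond to ask about next is N3-C8, the one that touches the swapped group: how far has it come in each member, and what charge do N3 and C8 carry? Then N6-N4, with N1 between N6 and N3: how far has that bond come, and what charge do N6 and N4 carry? Set side by side, the two members are about the same in the share of its change in bond order that N3-C8 has made, the share of its change in bond order that N6-N4 has made, the charge on N3, the charge on N6, the charge on C8 and the charge on N4, all at the transition state. As for the place of the saddle point along the path, the transition state is early in both members.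

The step ends at the tetrazole, with the varied group still on N3. Comparing the two ends, the reaction energy in electronic energy between the separate, relaxed molecules of the two sides at ωB97M-V/def2-TZVP//B3LYP-D3(BJ)/def2-SVP in the gas phase for the 4-methoxyphenyl member, -37.4 kcal/mol, is higher than that for the isopropyl member, -41.4 kcal/mol.

The method that optimised the structures has its own barriers for the pair, and the barrier in electronic energy above the separated molecules at B3LYP-D3(BJ)/def2-SVP in the gas phase for the 4-methoxyphenyl member, 14.3 kcal/mol, is higher than that for the isopropyl member, 11.3 kcal/mol.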